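How high is the barrier of the step `COC(=O)[C:8]1=[CH:6][CH:2]=[CH:4]C1.CCC[CH:3]=[O:7]>>CCC[C@@H:3]1[C@@H:4]2C[C@@:8](C(=O)OC)([CH:6]=[CH:2]2)[O:7]1`, and what does that figure depend on?

In `COC(=O)[C:8]1=[CH:6][CH:2]=[CH:4]C1` the ring has five atoms: C8 carries the ester group and is double-bonded to C6, C2 is double-bonded to C4, and a methylene group links C4 back to C8. In `CCC[CH:3]=[O:7]`, C3 carries the propyl group and a double bond to O7. C4-C3 and C8-O7 are the new bonds, so the carbon with the ester group ends up bonded to O7. C2-C6 gains double-bond character, and C4-C2, C6-C8 and C3-O7 each drop to a single bond. As drawn, from left to right, this step is a hetero-Diels-Alder reaction of a diene with a heterodienophile. The reacting atoms form a ring of six atoms at the transition state, which is exo and has the ester carbonyl group s-trans to the C6-C8 double bond.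

The forecaster reasoned that the aldehyde carbonyl would want an electron-rich diene. It reasoned that the ester group on C8 would drain the diene and lose its conjugation once C8 became saturated. The forecaster concluded that these effects would make the step demanding. The forecaster reasoned that trading two pi bonds for two sigma bonds would release energy. It expected the loss of ester conjugation to take back part of that gain and leave the step downhill.

Here the level is ωB97M-V/def2-TZVP//B3LYP-D3(BJ)/def2-SVP in the gas phase, energies are told in electronic energy and a barrier is measured from the separated molecules, save where something else is named. The calculation finds a barrier that comes to 25.2 kcal/mol in electronic energy above the separated molecules at ωB97M-V/def2-TZVP//B3LYP-D3(BJ)/def2-SVP in the gas phase. The blind forecast of 27.0 kcal/mol for the barrier in electronic energy above the separated molecules at ωB97M-V/def2-TZVP//B3LYP-D3(BJ)/def2-SVP in the gas phase was 1.8 kcal/mol too high, which counts as a hit.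

The answer depends first on the kind of energy. The first correction brings a barrier that comes to 27.5 kcal/mol in electronic energy with zero-point energy above the separated molecules at ωB97M-V/def2-TZVP//B3LYP-D3(BJ)/def2-SVP in the gas phase. Next comes a barrier that comes to 26.6 kcal/mol in enthalpy above the separated molecules at ωB97M-V/def2-TZVP//B3LYP-D3(BJ)/def2-SVP in the gas phase. The quantity that fixes the rate constant is the thermodynamic cost of reaching the saddle point for a chosen standard state. The harmonic treatment yields a barrier that comes to 41.0 kcal/mol in free energy (harmonic, 1 atm) above the separated molecules at ωB97M-V/def2-TZVP//B3LYP-D3(BJ)/def2-SVP in the gas phase. Changing the treatment of the low modes yields a barrier that comes to 41.7 kcal/mol in free energy (low modes after Grimme, 1 atm) above the separated molecules at ωB97M-V/def2-TZVP//B3LYP-D3(BJ)/def2-SVP in the gas phase. The change of standard state alone gives a barrier that comes to 39.1 kcal/mol in free energy (harmonic, 1 M) above the separated molecules at ωB97M-V/def2-TZVP//B3LYP-D3(BJ)/def2-SVP in the gas phase. With both changes in place, the calculation arrives at a barrier that comes to 39.8 kcal/mol in free energy (low modes after Grimme, 1 M) above the separated molecules at ωB97M-V/def2-TZVP//B3LYP-D3(BJ)/def2-SVP in the gas phase.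

The answer depends also on the level of theory applied to the same geometries: on the geometries optimised at B3LYP-D3(BJ)/def2-SVP, the saddle point's and those of the minima on both sides, the barrier in electronic energy above the separated molecules in the gas phase comes to 21.8 kcal/mol at B3LYP-D3(BJ)/def2-SVP, 29.0 kcal/mol at B3LYP/6-31G(d), 27.0 kcal/mol at M06-2X/def2-TZVP, 26.4 kcal/mol at ωB97X-D/6-311+G(d,p) and 25.2 kcal/mol at ωB97M-V/def2-TZVP. Taken one at a time, from B3LYP-D3(BJ)/def2-SVP to B3LYP/6-31G(d)//B3LYP-D3(BJ)/def2-SVP the barrier, counted from the separated molecules, rises by 7.2 kcal/mol; both barriers are in electronic energy in the gas phase. Likewise, from B3LYP-D3(BJ)/def2-SVP to M06-2X/def2-TZVP//B3LYP-D3(BJ)/def2-SVP the barrier, counted from the separated molecules, rises by 5.2 kcal/mol; both barriers are in electronic energy in the gas phase. From B3LYP-D3(BJ)/def2-SVP to ωB97X-D/6-311+G(d,p)//B3LYP-D3(BJ)/def2-SVP the barrier, counted from the separated molecules, rises by 4.6 kcal/mol; both barriers are in electronic energy in the gas phase.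

Where does the step lead? The path ends on a reaction energy that comes to 4.9 kcal/mol in electronic energy between the minima at the two ends of the path at B3LYP-D3(BJ)/def2-SVP in the gas phase. The home level gives a reaction energy that comes to -0.6 kcal/mol in electronic energy between the minima at the two ends of the path at ωB97M-V/def2-TZVP//B3LYP-D3(BJ)/def2-SVP in the gas phase. The separate molecules show a reaction energy that comes to -6.2 kcal/mol in electronic energy between the separate, relaxed molecules of the two sides at ωB97M-V/def2-TZVP//B3LYP-D3(BJ)/def2-SVP in the gas phase. The blind forecast of -11.0 kcal/mol for the reaction energy in electronic energy between the separate, relaxed molecules of the two sides at ωB97M-V/def2-TZVP//B3LYP-D3(BJ)/def2-SVP in the gas phase was 4.8 kcal/mol too low.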